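The groups at the reacting atoms are read from the drawing of the step: `CC(C)[C:6]1=[CH:7][C@H:5](C)[N:4]=[N:1][CH2:9]1>>CC(C)[C:6](/[CH:7]=[CH:5]/C)=[CH2:9].[N:1]#[N:4]`. As drawn, from left to right, this step is a retro-Diels-Alder loss of dinitrogen from a 3,6-dihydropyridazine to a diene. The reactant `CC(C)[C:6]1=[CH:7][C@H:5](C)[N:4]=[N:1][CH2:9]1` is a six-membered ring of four carbons and two nitrogens, with N1 and N4 joined by a double bond. N4 is bonded to C5, which carries a methyl group and one hydrogen and is a stereocentre. N1 is bonded to C9, a methylene carbon. C9 is attached to C6, which bears an isopropyl group and is doubly bonded to C7. C7 carries one hydrogen and is bonded to C5. C5-N4 breaks and C9-N1 breaks, and the two nitrogens leave as dinitrogen, `[N:1]#[N:4]`, in which N1-N4 is a triple bond. The other product is the diene `[CH2:9]=[C:6](/[CH:7]=[CH:5]/C)C(C)C`. C5-C7 rises to a double bond, drawn trans, C6-C9 rises to a double bond with C9 as the terminal methylene, and C7-C6 drops to a single bond. C5 is then an alkene carbon and no stereocentre. Nothing was optimised in a solvent model: the gas-phase geometries are kept, and the energy in such a model is computed on them as they are; a barrier is counted from the reactant at its lowest located minimum; every barrier here is an electronic energy at B3LYP-D3(BJ)/def2-SVP. For this step the calculation gives a barrier of 9.5 kcal/mol in the gas phase and of 11.5 kcal/mol in a conductor-like polarizable continuum model of acetonitrile, and the shift is +2.0 kcal/mol. With 345 steps of this class counted, the shifts centre on a median of +1.9 kcal/mol, with eight of ten inside +0.8 kcal/mol to +2.3 kcal/mol; this step belongs to those counted and lies within that span. Should a further step of the class come up, add 1.9 kcal/mol to its barrier in the gas phase to estimate the one in the conductor-like model of acetonitrile; that estimate has a margin of 1.1 kcal/mol (so far does the span reach from its median); the margin is as wide as the shift scatters in the class and says nothing of a model's accuracy; the margin of this class is larger than half of its median shift (1.1 kcal/mol against 1.9 kcal/mol): in eight of ten counted steps the barrier shifts the same way, by +0.8 kcal/mol at one end and +2.3 kcal/mol at the other. Carried out on this step, the rule gives 9.5 kcal/mol plus 1.9 kcal/mol, that is 11.4 kcal/mol, beside 11.5 kcal/mol computed in the conductor-like model of acetonitrile, so that 0.1 kcal/mol lies between the two, inside the margin; without the 1.9 kcal/mol of the rule the gap is 2.0 kcal/mol.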